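On seeing `C/[C:3](N)=[C:4](/C)[O:2][CH:9]=O` and `C[C:4](=[O:2])[C:3](C)(N)[CH:9]=O`, the forecaster thought of a formyl group that would leave O2 and settle on C3, at the other end of the carbon-carbon double bond. As drawn, C3-C9 forms and C9-O2 breaks, C4-O2 rises to a double bond and C4-C3 drops to a single bond, and the reacting atoms C3, C4, O2 and C9 close a ring of four atoms at the transition state.

The forecaster mistakenly reasoned that the amino group on C3 would push electron density onto that carbon and make it a strong nucleophile, whereas in an enamine the nitrogen pushes density onto the far carbon, here C4. It reasoned that the oxygen on C4 would push toward C3, and so, on that mistaken premise, the same way as the amino group. The formyl carbon was thought to be as open and as electrophilic as an acyl carbon could be, so the approach was expected to be easy. Against this the forecaster argued that a cyclic transition state of this size should be costly, and that a shift of this type would get no great help from orbital symmetry. A lone pair on the carbonyl oxygen of the migrating group was expected to ease that in part. The barrier was guessed from the balance of these considerations. On geometry, the forecaster reasoned that the small ring would force the two partial bonds toward like lengths, and it concluded that the transition state would be central.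

The calculation can now be followed item by item, beginning with the geometry. The path has a single stage. The new carbon-carbon contact comes out with C3-C9 measuring 2.05 Å at the transition state, on its way to C3-C9 measuring 1.54 Å at the product end of the path. For this contact, the blind forecast of 2.05 Å for C3-C9 at the transition state is exactly the calculated value and counts as a hit. The bond to the ester oxygen starts with C9-O2 measuring 1.35 Å at the reactant end of the path, and the optimised saddle point has C9-O2 measuring 1.71 Å at the transition state. The forecast of 1.85 Å for C9-O2 is 0.14 Å longer than the calculated value and counts as a hit. Even so, the two partial bonds are less alike in length at the transition state than the forecaster expected.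

How far the bonding has changed at that point is a separate question, and a convention is needed for it: bond orders are Wiberg bond orders in the IAO basis and charges are IAO charges, at B3LYP-D3(BJ)/def2-SVP. The saddle point carries a bond order of 0.41 for C3-C9 at the transition state and a bond order of 0.55 for C9-O2. The two bonds that only change their order show a bond order of 1.37 for C4-O2 and a bond order of 1.23 for C4-C3. Expressed as progress, C3-C9 has covered 43% of the way to its product bond order, and C9-O2 has covered 50% of the way to its product bond order. On average the two forming and breaking bonds stand at 46% of their change in bond order. Regarding the position along the path, the blind forecast that the transition state would be central holds: this is a central transition state.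

The energies remain. Throughout, energies are given in electronic energy at M06-2X/def2-TZVP//B3LYP-D3(BJ)/def2-SVP in the gas phase, unless something else is named, and a barrier is counted from the minimum at the reactant end of the path. The two end points are linked by a reaction energy in electronic energy between the minima at the two ends of the path at M06-2X/def2-TZVP//B3LYP-D3(BJ)/def2-SVP in the gas phase that comes to 0.7 kcal/mol. The climb to the four-atom ring amounts to a 43.8 kcal/mol barrier in electronic energy above the minimum at the reactant end of the path at B3LYP-D3(BJ)/def2-SVP in the gas phase. A second functional yields a 45.2 kcal/mol barrier in electronic energy above the minimum at the reactant end of the path at ωB97M-V/def2-TZVP//B3LYP-D3(BJ)/def2-SVP in the gas phase. The reference value of this discussion is a 47.7 kcal/mol barrier in electronic energy above the minimum at the reactant end of the path at M06-2X/def2-TZVP//B3LYP-D3(BJ)/def2-SVP in the gas phase. Set beside that value, the blind forecast of 28.0 kcal/mol for the barrier in electronic energy above the minimum at the reactant end of the path at M06-2X/def2-TZVP//B3LYP-D3(BJ)/def2-SVP in the gas phase lies 19.7 kcal/mol under the calculated value.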